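What does the barrier of this step come to in two kinds of calculation, and what do I allow for on a next step of its class?

Take the groups on and next to the reacting atoms first, and read them off the step as drawn: `CO[C:10]1=[CH:11][C@@H:5]2[O:9][C:6](=O)[C@H:4]1[C:3](C)=[C:1]2OC>>CO[c:10]1[cH:11][cH:5][c:1](OC)[c:3](C)[cH:4]1.O=[C:6]=[O:9]`.

The step drawn here, read from left to right, is a retro-Diels-Alder loss of carbon dioxide from the bicyclic adduct of a 2-pyrone and an alkyne.

The reacting atoms C4 and C5 are the bridgeheads of the reactant, and each bears one hydrogen. Three two-atom bridges join them: C6 and O9, which form the lactone bridge, with C6 carrying the carbonyl oxygen; C10 and C11; and C3 and C1. Next to C4 stand C10, with a methoxy group, and C3, with a methyl group. Next to C5 stand C11, with a hydrogen, and C1, with the second methoxy group.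

Two bonds break, C4-C6 and C5-O9, and these tie the lactone bridge to the bridgeheads. The bridge leaves as carbon dioxide, and O9-C6 rises to a double bond. What is new in `CO[c:10]1[cH:11][cH:5][c:1](OC)[c:3](C)[cH:4]1` is a benzene ring through C4, C10, C11, C5, C1 and C3. C4 now bears C10, C3 and its hydrogen, and C5 bears C11, C1 and its hydrogen.

The geometries come from B3LYP-D3(BJ)/def2-SVP; the barriers, electronic energies in the gas phase, count from the reactant at its lowest located minimum. This step's barrier is 13.5 kcal/mol at B3LYP-D3(BJ)/def2-SVP and 18.4 kcal/mol at ωB97M-V/def2-TZVP: it moves by +4.9 kcal/mol. Eight of ten of the 357 steps of its class computed alike show a move between +4.3 kcal/mol and +5.3 kcal/mol, with a median of +4.8 kcal/mol: this step lies inside that span. The rule to carry over to a next step of this class computed alike: barrier at B3LYP-D3(BJ)/def2-SVP plus the class's median gives the barrier at ωB97M-V/def2-TZVP, within 0.5 kcal/mol for eight of ten or more of the steps counted. This step's own barriers, 13.5 kcal/mol at B3LYP-D3(BJ)/def2-SVP and 18.4 kcal/mol at ωB97M-V/def2-TZVP, differ by 4.9 kcal/mol; with the median added the sum reads 18.3 kcal/mol and misses by 0.1 kcal/mol: within the allowance. This step is one of the 357 steps counted.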